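In `C[C:5](=[CH2:9])[C:6](c1ccccc1Cl)=[N+:1]=[N-:2]>>C[C:5]1=[C:6](c2ccccc2Cl)[N:1]=[N:2][CH2:9]1`, the bond to be made is C9-N2, and none has to be broken outright. As drawn, from left to right, this step is a 1,5-electrocyclisation of a vinyldiazo compound to a 3H-pyrazole. The reactant holds its diazo unit on C6 as a chain of C6, N1 and N2, with a positive formal charge on N1 and a negative one on N2. C6 also bears the aryl ring, a phenyl with chlorine on the carbon next to the point of attachment, and a single bond joins C6 to C5. C5 carries a methyl group and a double bond to C9, a methylene end with two hydrogens. C9-C5 and C6-N1 each drop to a single bond, and C5-C6 rises to a double bond. The product is a neutral five-membered ring of C5, C6, N1, N2 and C9, with no formal charges. Within that ring, C5 and C6 are the two alkene carbons, N1 and N2 make up the azo unit, and C9 is the saturated carbon. The zero of every barrier is the reactant at its lowest located minimum; every barrier here is an electronic energy at B3LYP-D3(BJ)/def2-SVP; the structures are the gas-phase ones throughout, and a solvent model is laid on them in single-point calculations. This step's barrier stands at 23.2 kcal/mol in a conductor-like polarizable continuum model of acetonitrile and at 22.6 kcal/mol in the SMD (solvation model based on density) continuum model of acetonitrile; that makes a shift of -0.6 kcal/mol. Across the 99 steps counted in this class, the shifts centre on a median of -0.6 kcal/mol, with eight of ten inside -0.7 kcal/mol to -0.3 kcal/mol; this step belongs to those counted and lies within that span. Should a further step of the class come up, to get the barrier in the SMD model of acetonitrile, take 0.6 kcal/mol off the one in the conductor-like model of acetonitrile, the margin being 0.3 kcal/mol, the span's greatest distance from the median; the margin takes up the spread of the shift: how near a continuum model comes to a real solvent is another matter. For the step at hand, 23.2 kcal/mol less 0.6 kcal/mol gives 22.6 kcal/mol, the very value computed in the SMD model of acetonitrile, to the tenth; without the 0.6 kcal/mol of the rule the gap is 0.6 kcal/mol.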